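The forecaster knew the structures and the list of changing bonds, and it knew no number of the calculation. The step as drawn is `c1cc(c(C(=O)O)cc1O[C@H](C)COc1c(c(O)c(cc1)/[C:4]([O:8][CH2:7][CH:2]=[CH2:1])=[CH:5]\C(C)(C)C)C)F>>c1(c(C)c(ccc1[C:4]([C@H:5](C(C)(C)C)[CH2:1][CH:2]=[CH2:7])=[O:8])OC[C@@H](C)Oc1cc(c(F)cc1)C(=O)O)O`. In the reactant, C4 bears the aryl ring and O8, and it has a double bond to C5. C5 bears the tert-butyl group, and O8 is joined through C7 to the allyl carbons C2 and C1. C1-C5 forms and C7-O8 breaks. C4-C5 falls to a single bond and O8-C4 rises to a double bond. C1-C2 becomes a single bond and C2-C7 turns into a double bond. The reaction is the Claisen rearrangement of an allyl enol ether.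

The forecaster reasoned from the unsubstituted parent system. It reasoned that the aryl group on C4 should lower the barrier by stabilising the developing carbonyl-enolate fragment. A weak contact from the ortho hydroxyl group to O8 should give further help. The forecaster thought that the cis relationship of the tert-butyl and aryl groups would burden the reactant, and that part of this burden would be released in the transition state. Hindrance at C5 should raise the barrier somewhat. The forecaster concluded that the lowering effects would outweigh this hindrance. The forecaster expected carbon-oxygen cleavage to run ahead of carbon-carbon formation, and it expected C7-O8 to be strongly stretched. The hindrance at C5 should push carbon-carbon bonding later and should leave C1-C5 long.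

OrbMol v2 (a neural network potential) provided both geometries and energies. The scale is gas-phase electronic energy, from the path's first minimum. The step comes with a reaction energy of -24.4 kcal/mol between the path's two minima. The climb to the saddle point is a barrier that comes to 30.5 kcal/mol. The blind forecast of 25.5 kcal/mol for the barrier turned out 5.0 kcal/mol too low. The path began from one starting conformer.

The new carbon-carbon bond comes next. The product has C1-C5 of length 1.54 Å at the product end of the path, and the saddle point has C1-C5 of length 2.25 Å at the saddle. The forecast of 2.40 Å for C1-C5 lay 0.15 Å too long.

The bond orders are of Wiberg's kind, taken from GFN2-xTB. The saddle point shows a bond order of 0.34 for C1-C5 at the transition state. In the enol part it shows a bond order of 1.42 for C4-C5 and a bond order of 1.32 for O8-C4. In the allyl part it shows a bond order of 1.40 for C2-C7 and a bond order of 1.53 for C1-C2.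

The carbon-oxygen bond remains, and the saddle point gives it a bond order of 0.43 for C7-O8. The reactant has a C7-O8 length of 1.44 Å at the reactant end, and the saddle point has C7-O8 measuring 1.92 Å at the transition state. The forecast of 2.05 Å for C7-O8 turned out 0.13 Å too long. The potential was trained to match ωB97M-V with def2-TZVPD. To agree with DFT on steps of this kind, the energy of the saddle point was lowered by three tenths of a kcal/mol. Not drawn is a hydrogen bond at the saddle point and at the end, from a hydroxyl hydrogen to O8.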